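A: The forecaster saw the structures, the bonds that change, the level, the medium and the question asked, and it saw no number of the calculation. The step in front of it was `C[C:9](C)=[CH:3][CH2:8][S@:7](C)=[N:4]C(=O)C(F)F>>C[C:9](C)([CH:3]=[CH2:8])[N:4](C(=O)C(F)F)[S:7]C`.

B: Read it for me as drawn.

A: The step drawn here, read from left to right, is a [2,3] rearrangement of an allyl sulfilimine to an N-allyl sulfenamide.

A: S7 carries a methyl group, the allyl chain and N4, and N4 carries the difluoroacetyl group. C9 carries two methyl groups. C9-N4 forms and C8-S7 breaks, while C3-C8 rises to a double bond and C9-C3 drops to a single bond.

B: What did the forecaster make of the group on nitrogen?

A: The forecaster reasoned that the difluoroacetyl group would make N4 a weaker nucleophile and add to the barrier. The forecaster argued that the same group would stabilize the product amide. It reasoned that trading the polarized sulfur-nitrogen double bond for ordinary single bonds should make the step strongly downhill.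

B: And the carbon end?

A: It thought the two methyl groups on C9 would cost something at the new bond but would help carry partial positive character there. The forecaster judged C8-S7 to be long and weak in the reactant, so breaking it should cost little. The forecaster inferred a barrier height from the balance of those items.

B: What shape of transition state did that lead to?

A: The forecaster reasoned that a strongly downhill step should have a reactant-like transition state. It expected C8-S7 to be only moderately stretched there and C9-N4 to be still long. That would make the transition state early.

B: Then the climb. How high is it?

A: What follows is electronic energy at ωB97M-V/def2-TZVP on geometries from B3LYP-D3(BJ)/def2-SVP in the gas phase, with each barrier counted from the reactant at its lowest located minimum, wherever nothing else is named. Level after level on the same structures (the saddle point and the minima on both sides, from B3LYP-D3(BJ)/def2-SVP), the barrier in electronic energy above the reactant at its lowest located minimum in the gas phase reads 14.8 kcal/mol at B3LYP-D3(BJ)/def2-SVP, 17.0 kcal/mol at B3LYP-D3(BJ)/def2-TZVP, 22.1 kcal/mol at M06-2X/def2-TZVP, 17.6 kcal/mol at PBE0-D3(BJ)/def2-SVP and 22.9 kcal/mol at ωB97M-V/def2-TZVP. The blind forecast of 16.0 kcal/mol for the barrier in electronic energy above the reactant at its lowest located minimum at ωB97M-V/def2-TZVP//B3LYP-D3(BJ)/def2-SVP in the gas phase was 6.9 kcal/mol too low.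

B: And the two ends of the step?

A: The step comes out with a reaction energy of -9.8 kcal/mol at ωB97M-V/def2-TZVP//B3LYP-D3(BJ)/def2-SVP in the gas phase, in electronic energy, between the reactant and the product, each at its lowest located minimum.

B: What does the saddle point itself look like?

A: The calculation finds a single imaginary frequency of 182i cm-1. Of the stretching of the two forming and breaking bonds in the imaginary mode, C8-S7 makes up 75%.

B: Take the bond that breaks.

A: The path opens with C8-S7 measuring 1.87 Å at the reactant end of the path, and next comes C8-S7 measuring 2.31 Å at the transition state. The forecast of 2.35 Å for C8-S7 was 0.04 Å too long, which counts as a hit.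

B: Now the bond that forms.

A: The optimised structure has C9-N4 measuring 2.43 Å. The forecast of 2.15 Å for C9-N4 was 0.28 Å too short. The path closes with C9-N4 measuring 1.51 Å at the product end of the path.

B: What about the electrons at the two heteroatoms?

A: By bond order is meant the Wiberg bond order in the IAO basis, by charge the IAO charge, at B3LYP-D3(BJ)/def2-SVP. On S7 the path opens with a charge of 0.86 e on S7 at the reactant end of the path, and next comes a charge of 0.60 e on S7 at the transition state. N4 carries a charge of -0.69 e on N4 at the reactant end of the path and then a charge of -0.59 e on N4 at the transition state.

B: How far have the bonds come at the saddle point?

A: The two allyl bonds show a C3-C8 bond order of 1.37 and a C9-C3 bond order of 1.51. The bonds to the heteroatoms show a C8-S7 bond order of 0.46 and a C9-N4 bond order of 0.16. C8-S7 stands at 46% of its change in bond order, and C9-N4 stands at 17% of its change in bond order. On average the two forming and breaking bonds stand at 32% of their change in bond order. The pair has a synchronicity of 0.55 at the transition state.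

B: And the look of the transition state?

A: The blind forecast that the transition state would be early holds: the transition state is early.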